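Which groups sit on the reacting atoms? The drawing has to answer that first: `O=C[C:2](C=O)=[S+:3][O-:8].COC(=O)[C:6]#[C:1]C(F)(F)F>>COC(=O)[C:6]1=[C:1](C(F)(F)F)[C:2](C=O)(C=O)[S:3][O:8]1`. C2 carries two formyl groups and a double bond to S3, and S3 carries O8, with a formal plus on S3 and a formal minus on O8. On the alkyne, C1 bears the trifluoromethyl group and C6 bears the ester group. As drawn, from left to right, this step is a 1,3-dipolar cycloaddition of a sulfine (a thiocarbonyl oxide) to an alkyne. Set the two sides against each other and the changes can be read off. Two bonds form, C2-C1 and O8-C6, and they close a five-membered ring of C1, C2, S3, O8 and C6 in the product. C2-S3 drops to a single bond, and C1-C6 stands as a double bond in the product. At the saddle point the reacting atoms form a ring of five atoms.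

What has to be known before any number is read? First, where the geometries come from. The saddle point and the minima on both sides were optimised at B3LYP-D3(BJ)/def2-SVP, and every other level here is a single point on those geometries. Two questions then stay open. How high is the barrier, and how far does its value differ from one level to another? The level is B3LYP-D3(BJ)/def2-SVP in the gas phase, the energies are given in electronic energy and a barrier is counted from the separated molecules, unless something else is named. For the step as drawn, the calculation finds a barrier that comes to 8.6 kcal/mol above the separated molecules, in electronic energy at B3LYP-D3(BJ)/def2-SVP in the gas phase. And what separates the two sides? Between them stands a reaction energy that comes to -62.2 kcal/mol between the separate, relaxed molecules of the two sides, in electronic energy at B3LYP-D3(BJ)/def2-SVP in the gas phase.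

A sceptic asks whether those two values belong to the step alone or also to the level that produced them. So each remaining level has to answer the same three things: what barrier, what reaction energy, what shift. Levels of the geometry's own family come first, one basis set after another, and two other families then take their turn.

The first single point brings a barrier that comes to 18.3 kcal/mol above the separated molecules, in electronic energy at B3LYP/6-31G(d)//B3LYP-D3(BJ)/def2-SVP in the gas phase. Its two sides are separated by a reaction energy that comes to -50.3 kcal/mol between the separate, relaxed molecules of the two sides, in electronic energy at B3LYP/6-31G(d)//B3LYP-D3(BJ)/def2-SVP in the gas phase. What is the shift? Set against B3LYP-D3(BJ)/def2-SVP, B3LYP/6-31G(d)//B3LYP-D3(BJ)/def2-SVP raises the barrier, counted from the separated molecules, by 9.7 kcal/mol; both barriers are in electronic energy in the gas phase.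

What does another basis set give? The answer is a barrier that comes to 17.3 kcal/mol above the separated molecules, in electronic energy at B3LYP-D3(BJ)/def2-TZVP//B3LYP-D3(BJ)/def2-SVP in the gas phase. For the two sides there is a reaction energy that comes to -43.8 kcal/mol between the separate, relaxed molecules of the two sides, in electronic energy at B3LYP-D3(BJ)/def2-TZVP//B3LYP-D3(BJ)/def2-SVP in the gas phase. And the shift? Set against B3LYP-D3(BJ)/def2-SVP, B3LYP-D3(BJ)/def2-TZVP//B3LYP-D3(BJ)/def2-SVP raises the barrier, counted from the separated molecules, by 8.7 kcal/mol; both barriers are in electronic energy in the gas phase.

Now the family changes. This single point brings a barrier that comes to 8.1 kcal/mol above the separated molecules, in electronic energy at PBE0-D3(BJ)/def2-SVP//B3LYP-D3(BJ)/def2-SVP in the gas phase. The two sides stand apart by a reaction energy that comes to -69.8 kcal/mol between the separate, relaxed molecules of the two sides, in electronic energy at PBE0-D3(BJ)/def2-SVP//B3LYP-D3(BJ)/def2-SVP in the gas phase. Is there a shift to speak of? Set against B3LYP-D3(BJ)/def2-SVP, PBE0-D3(BJ)/def2-SVP//B3LYP-D3(BJ)/def2-SVP moves the barrier, counted from the separated molecules, by 0.5 kcal/mol: the two values count as about the same; both barriers are in electronic energy in the gas phase.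

One level remains, with a family and a basis set of its own. It gives a barrier that comes to 16.4 kcal/mol above the separated molecules, in electronic energy at ωB97X-D/6-311+G(d,p)//B3LYP-D3(BJ)/def2-SVP in the gas phase. Across the step it has a reaction energy that comes to -59.3 kcal/mol between the separate, relaxed molecules of the two sides, in electronic energy at ωB97X-D/6-311+G(d,p)//B3LYP-D3(BJ)/def2-SVP in the gas phase. The last thing to ask is the shift. Set against B3LYP-D3(BJ)/def2-SVP, ωB97X-D/6-311+G(d,p)//B3LYP-D3(BJ)/def2-SVP raises the barrier, counted from the separated molecules, by 7.8 kcal/mol; both barriers are in electronic energy in the gas phase. Outside that comparison, for steps of this kind the more reliable ωB97M-V/def2-TZVP puts the reaction energy about 7 kcal/mol higher than ωB97X-D/6-311+G(d,p) does, which would make it about -52 kcal/mol for this step. ωB97M-V/def2-TZVP also gives this step a barrier of 18.5 kcal/mol.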